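`c1ccc([N-:8][N+:7]#[CH:9])cc1.Br[C:3]#[CH:4]`

Five atoms make up the ring in which the bonds change: C9, N7 and N8 of `c1ccc([N-:8][N+:7]#[CH:9])cc1`, and C3 and C4 of `Br[C:3]#[CH:4]`. The three-atom unit has N7 at its centre, with a formal positive charge and a triple bond to C9. N8, at the other end of that unit, has a formal negative charge and the phenyl ring. The other molecule carries bromine on C3 and hydrogen on C4, with a triple bond between them. C9 and N8 are the open ends of the three-atom unit, and C3 and C4 are the two ends of the triple bond. Two new bonds close the ring, and the atoms can pair up in two ways.

On the substituted carbon at carbon path, drawn as `c1ccc([N-:8][N+:7]#[CH:9])cc1.Br[C:3]#[CH:4]>>Br[c:3]1[cH:9][n:7][n:8](-c2ccccc2)[cH:4]1`, C9-C3 and N8-C4 form. The product is `Br[c:3]1[cH:9][n:7][n:8](-c2ccccc2)[cH:4]1`, where the bromine stands on C3, between C9 and C4, and N8 keeps the phenyl ring. On the substituted carbon at nitrogen path, drawn as `c1ccc([N-:8][N+:7]#[CH:9])cc1.Br[C:3]#[CH:4]>>Br[c:3]1[n:8](-c2ccccc2)[n:7][cH:9][cH:4]1`, C9-C4 and N8-C3 form. Here C3 is bonded to N8 in `Br[c:3]1[cH:4][cH:9][n:7][n:8]1-c1ccccc1`, and bromine and phenyl sit on neighbouring ring atoms. The two products are isomers, each with N7 and N8 bonded to each other in a five-membered ring. On both paths C9 and C4 keep their hydrogens, and the bromine stays on C3. What separates the paths is the pairing of C3 and C4 with C9 and N8.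

How long are the forming bonds at each transition state? How high is each barrier, and do the two barriers differ?

The optimised saddle point that leads to `Br[c:3]1[cH:9][n:7][n:8](-c2ccccc2)[cH:4]1` has 2.31 Å for C9-C3 and 2.52 Å for N8-C4 at the transition state of the substituted carbon at carbon path. The rival saddle point has 2.32 Å for C9-C4 and 2.56 Å for N8-C3 at the transition state of the substituted carbon at nitrogen path.

Next come the heights of these two saddle points. Unless something else is named, an energy here is an electronic energy at ωB97M-V/def2-TZVP on geometries from B3LYP-D3(BJ)/def2-SVP in the gas phase and a barrier is counted from the separated molecules. In the calculation, the barrier in electronic energy above the separated molecules at ωB97M-V/def2-TZVP//B3LYP-D3(BJ)/def2-SVP in the gas phase on the substituted carbon at carbon path, 8.8 kcal/mol, and that on the substituted carbon at nitrogen path, 8.5 kcal/mol, are about the same. Taken as a difference, the barrier in electronic energy above the separated molecules at ωB97M-V/def2-TZVP//B3LYP-D3(BJ)/def2-SVP in the gas phase of the substituted carbon at nitrogen path and that of the substituted carbon at carbon path lie 0.3 kcal/mol apart, which counts as about the same. For the choice between the two pairings, the substituted carbon at nitrogen path and the substituted carbon at carbon path lie too close to name a winner.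

The remaining questions concern the structures of the two saddle points. By bond order is meant the Wiberg bond order in the IAO basis, at B3LYP-D3(BJ)/def2-SVP. With that measure in hand, how far have the changing bonds come on each path? For the position along the path, the transition state is early in both paths. Side by side, the two paths are about the same in the mean share of their change in bond order that the two forming bonds have made and the synchronicity, all at the transition state. Within the path to `Br[c:3]1[cH:9][n:7][n:8](-c2ccccc2)[cH:4]1`, C9-C3 and N8-C4 are about equally far along at the transition state of the substituted carbon at carbon path.

The two isomeric rings have energies of their own. For these products, the reaction energy in electronic energy between the separate, relaxed molecules of the two sides at ωB97M-V/def2-TZVP//B3LYP-D3(BJ)/def2-SVP in the gas phase on the substituted carbon at nitrogen path, -113.0 kcal/mol, is higher than that on the substituted carbon at carbon path, -114.9 kcal/mol. The same two saddle points also have a second pair of barriers: the barrier in electronic energy above the separated molecules at B3LYP-D3(BJ)/def2-SVP in the gas phase on the substituted carbon at carbon path, 5.7 kcal/mol, and that on the substituted carbon at nitrogen path, 4.9 kcal/mol, are about the same.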